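Look at the two drawings with me, the way somebody without a computer had to. The forecaster thought at once of a four-centre exchange between two closed-shell molecules. To see what that means, you need the names: partner A is `[H]/N=[CH:5]/C`, which bears C5 and H5, and partner B is `C=[C:1](C)[O:4]O`, which bears C1 and O4. Written out with its labels, the step is `[H]/N=[CH:5]/C.C=[C:1](C)[O:4]O>>C=[CH:1]C.[H]/N=[C:5](/C)[O:4]O`. Which bonds change? C1-H5 forms and O4-C5 forms. C5-H5 breaks and C1-O4 breaks. The atoms C1, O4, C5 and H5 make up a ring of four atoms at the transition state, with the hydrogen on one side and the hydroperoxy oxygen on the other.

How did the reasoning go from there? The forecaster argued that the orbitals in such a tight ring would overlap poorly. It reasoned that both double bonds would have to be disturbed with nothing to pay for it. The methyl groups on C1 and C5 were expected to give only mild help. The forecaster judged that the hydroperoxy group would move over intact, so it should not make the passage cheaper. On the energy balance, the forecaster reasoned that one carbon-oxygen bond and one carbon-hydrogen bond would simply be swapped for their like, so the two sides should lie close in energy. From a nearly balanced exchange through a four-membered ring the forecaster concluded that the barrier would be very high. It also expected a transition state in the middle of the path. Both carbon-oxygen distances were expected to be stretched and nearly equal, and the leaving bond was guessed to be the slightly longer of the two. The forecaster thought that the imine carbon should be the slightly better acceptor.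

Now to the calculation, and we begin with geometry. Where does the leaving oxygen start? The optimised path has a C1-O4 distance of 1.37 Å at the reactant end of the path, and the saddle point shows a C1-O4 distance of 1.95 Å at the transition state. On this breaking bond, the forecast of 1.97 Å for C1-O4 was 0.02 Å too long, which counts as a hit. What about the other side of the oxygen? There the computed structure has an O4-C5 distance of 2.08 Å, on the way to an O4-C5 distance of 1.38 Å at the product end of the path. The blind forecast of 1.93 Å for O4-C5 at the transition state was 0.15 Å too short, which counts as a hit. But the guess that the leaving bond, C1-O4, would be the longer of the two did not hold. The hydrogen completes the ring, with a C1-H5 distance of 1.25 Å and a C5-H5 distance of 1.40 Å. The saddle point carries a single imaginary frequency of 940i cm-1. What moves in that mode? You find that of the stretching of the four forming and breaking bonds in the imaginary mode, C5-H5 makes up 56%, and of the stretching of the four forming and breaking bonds in the imaginary mode, C1-H5 makes up 38%.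

How far have the four bonds come? One convention is needed here: by bond order is meant the Wiberg bond order in the IAO basis, by charge the IAO charge, at B3LYP-D3(BJ)/def2-SVP. In these terms C1-O4 has made 63% of its change in bond order at the transition state, while O4-C5 has made 31% of its change in bond order. For the two bonds to hydrogen, C1-H5 has made 60% of its change in bond order and C5-H5 has made 61% of its change in bond order. You can also take all four at once: on average the four forming and breaking bonds stand at 54% of their change in bond order. As to where on the path the saddle point lies, the blind forecast that the transition state would be central holds: the saddle point is central.

Does charge pass between the molecules? In the calculation, partner A has given up 0.33 e of charge at the transition state. You can follow this on the oxygen, which has a charge of -0.18 e on O4 at the reactant end of the path and a charge of -0.36 e on O4 at the transition state. The carbon C5 goes from a charge of 0.08 e on C5 at the reactant end of the path to a charge of 0.26 e on C5 at the transition state.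

That leaves the energies, and you need to know how they are counted: the level is ωB97M-V/def2-TZVP//B3LYP-D3(BJ)/def2-SVP in the gas phase and the energies are given in electronic energy, unless something else is named; a barrier is counted from the complex of the two partners. What does it cost to bend each molecule into the ring? Here the electronic distortion energy of partner A at B3LYP-D3(BJ)/def2-SVP in the gas phase, 26.0 kcal/mol, is smaller than that of partner B, 65.0 kcal/mol. Against that cost stands an electronic interaction energy of -11.5 kcal/mol between the two distorted partners at the transition state at B3LYP-D3(BJ)/def2-SVP in the gas phase. Across the whole step the calculation finds a -5.2 kcal/mol reaction energy in electronic energy between the minima at the two ends of the path at ωB97M-V/def2-TZVP//B3LYP-D3(BJ)/def2-SVP in the gas phase. At this level and between these minima, the step runs further downhill than the near balance the forecaster expected. How high is the climb itself? A second functional on the same structures yields a 96.6 kcal/mol barrier in electronic energy above the complex of the two partners at M06-2X/def2-TZVP//B3LYP-D3(BJ)/def2-SVP in the gas phase. Beside it you can write down a 94.7 kcal/mol barrier in electronic energy above the complex of the two partners at ωB97M-V/def2-TZVP//B3LYP-D3(BJ)/def2-SVP in the gas phase. Regarding the height, the blind forecast of 58.0 kcal/mol for the barrier in electronic energy above the complex of the two partners at ωB97M-V/def2-TZVP//B3LYP-D3(BJ)/def2-SVP in the gas phase was 36.7 kcal/mol too low.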